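Let us put the step on the board and read the groups around the reacting atoms: `CS(=O)(=O)[N:2]=[N+:8]=[N-:9].CO/[CH:3]=[CH:6]/C>>CO[C@@H:3]1[N:2](S(C)(=O)=O)[N:8]=[N:9][C@H:6]1C`. The methylsulfonyl group sits on N2, at one end of the azide chain. N9 stands at the other end of that chain and carries no group. On the alkene, C3 carries the methoxy group and C6 carries the methyl group. Two new bonds must form, N2-C3 and N9-C6. In the same step N2-N8 drops to a single bond, and C3-C6 drops to a single bond. The ring drawn in the product has five atoms.

The step drawn here, read from left to right, is a 1,3-dipolar cycloaddition of an azide to an alkene.

What might we look for from the drawing alone? The forecaster reasoned that the sulfonyl group would pull electron density out of the azide and turn it into a good electrophilic dipole. It reasoned that the methoxy group would push electron density into the alkene. The forecaster expected that match to ease the barrier, and it expected the distortion of both partners to keep a cost in it. For the overall energy, the forecaster reasoned that trading two pi bonds for two sigma bonds would pay off clearly. It expected the closed ring and the lost delocalization of the azide to give part of that back. The forecaster thought the sulfonyl group would stabilise the product by delocalizing the lone pair on N2.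

The height of the climb comes next, and we fix our terms: unless something else is named, barriers are counted from the separated molecules and given in electronic energy, in the gas phase, at ωB97M-V/def2-TZVP//B3LYP-D3(BJ)/def2-SVP. For this saddle point the calculation arrives at a 14.7 kcal/mol barrier at ωB97M-V/def2-TZVP//B3LYP-D3(BJ)/def2-SVP in the gas phase, in electronic energy, above the separated molecules. The blind forecast of 13.0 kcal/mol for the barrier in electronic energy above the separated molecules at ωB97M-V/def2-TZVP//B3LYP-D3(BJ)/def2-SVP in the gas phase was 1.7 kcal/mol too low, which counts as a hit.

Now we turn to the level of theory. Keeping the structures of the saddle point and of the minima on both sides as B3LYP-D3(BJ)/def2-SVP gave them, the barrier in electronic energy above the separated molecules in the gas phase is 7.4 kcal/mol at B3LYP-D3(BJ)/def2-SVP, 5.9 kcal/mol at B3LYP-D3(BJ)/6-31G(d), 17.5 kcal/mol at M06-2X/def2-TZVP, 11.1 kcal/mol at PBE0-D3(BJ)/def2-TZVP and 14.7 kcal/mol at ωB97M-V/def2-TZVP. We take the shifts one at a time on the board. With B3LYP-D3(BJ)/def2-SVP as the reference, B3LYP-D3(BJ)/6-31G(d)//B3LYP-D3(BJ)/def2-SVP gives a barrier, counted from the separated molecules, that is 1.5 kcal/mol lower, in electronic energy in the gas phase. Next on the board, with B3LYP-D3(BJ)/def2-SVP as the reference, M06-2X/def2-TZVP//B3LYP-D3(BJ)/def2-SVP gives a barrier, counted from the separated molecules, that is 10.1 kcal/mol higher, in electronic energy in the gas phase. And for the third entry, with B3LYP-D3(BJ)/def2-SVP as the reference, PBE0-D3(BJ)/def2-TZVP//B3LYP-D3(BJ)/def2-SVP gives a barrier, counted from the separated molecules, that is 3.7 kcal/mol higher, in electronic energy in the gas phase.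

Now we follow the step to its end. The two sides differ by a reaction energy of -33.2 kcal/mol at ωB97M-V/def2-TZVP//B3LYP-D3(BJ)/def2-SVP in the gas phase, in electronic energy, between the separate, relaxed molecules of the two sides. The blind forecast of -31.0 kcal/mol for the reaction energy in electronic energy between the separate, relaxed molecules of the two sides at ωB97M-V/def2-TZVP//B3LYP-D3(BJ)/def2-SVP in the gas phase was 2.2 kcal/mol too high. The path itself has a reaction energy of -28.4 kcal/mol at ωB97M-V/def2-TZVP//B3LYP-D3(BJ)/def2-SVP in the gas phase, in electronic energy, between the minima at the two ends of the path. We also note a reaction energy of -21.9 kcal/mol at B3LYP-D3(BJ)/def2-SVP in the gas phase, in electronic energy, between the minima at the two ends of the path.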